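`[N-:5]=[N+:4]=[O:1].CCC(=O)/[CH:8]=[CH:7]/C>>CCC(=O)[C@H:8]1[N:5]=[N:4][O:1][C@@H:7]1C`

`[N-:5]=[N+:4]=[O:1].C/[CH:7]=[CH:8]/CC#N>>C[C@@H:7]1[O:1][N:4]=[N:5][C@H:8]1CC#N`

Each of the two reactions drawn here, read from left to right, is a 1,3-dipolar cycloaddition of nitrous oxide to an alkene.

Both reactions share the dipole, nitrous oxide, a chain of three atoms in which terminal N5 carries the formal negative charge, central N4 the formal positive charge, and O1 stands at the other end. They also share the alkene core: a double bond C7-C8 with a methyl group on C7 and the two carbon substituents drawn trans across it. In the propanoyl member and in the cyanomethyl member alike, the terminal atoms of the dipole add across that double bond: O1-C7 forms and N5-C8 forms, and no bond breaks as drawn. C7-C8 drops to a single bond, and O1-N4 drops to a single bond. The one group that is changed sits on C8, an atom that gains a bond. In the propanoyl member, C8 carries a carbonyl carbon directly, and that carbon bears an ethyl group. In the cyanomethyl member, C8 carries a methylene carbon, and that carbon bears a cyano group. Each product is a five-membered ring of O1, N4, N5, C8 and C7, with a double bond between N4 and N5 and no formal charges. C7 keeps its methyl group, C8 keeps the varied group, and both are stereocentres as drawn.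

Gaps of 1.0 kcal/mol or less are left uncalled; for either member a barrier is the height above the separated molecules; one set of geometries, from B3LYP-D3(BJ)/def2-SVP, serves both levels; the kind of energy and the medium stay the same throughout: electronic energy, in the gas phase. At B3LYP-D3(BJ)/def2-SVP one finds a barrier of 22.1 kcal/mol for the propanoyl member and of 23.8 kcal/mol for the cyanomethyl member; between the two lies a gap of 1.7 kcal/mol, the propanoyl member being the lower. The propanoyl member's barrier stands at 26.9 kcal/mol and the cyanomethyl member's at 29.3 kcal/mol at ωB97M-V/def2-TZVP; the propanoyl member's is the lower by 2.4 kcal/mol. Going from B3LYP-D3(BJ)/def2-SVP to ωB97M-V/def2-TZVP, the barrier of the propanoyl member moves by +4.8 kcal/mol, that of the cyanomethyl member by +5.5 kcal/mol; the cyanomethyl member's barrier less the propanoyl member's makes a gap of +1.7 kcal/mol before the change and of +2.4 kcal/mol after, a move of 0.7 kcal/mol. With 214 pairs of 201 reactions of this class counted, a single barrier moves by a median of 5.4 kcal/mol, the gap of a pair by a median of 0.4 kcal/mol, signs left aside; eight of ten gaps stay within 0.9 kcal/mol; counted over the 120 pairs whose gap is called at B3LYP-D3(BJ)/def2-SVP: the same order at ωB97M-V/def2-TZVP in 100, the other order in none, too close to call in 20; this pair is among those counted. With a further pair of the class in view, the gap at ωB97M-V/def2-TZVP is estimated as the gap at B3LYP-D3(BJ)/def2-SVP, plus or minus 0.9 kcal/mol in eight cases of ten; a single barrier is another matter: its median move, 5.4 kcal/mol, is at least twice the gap's, 0.4 kcal/mol; these numbers are on the change of level alone, not on how true either level is. For this pair the gap's move is 0.7 kcal/mol: within the 0.9 kcal/mol that covers eight cases of ten; the pair's order holds: the propanoyl member has the lower barrier at B3LYP-D3(BJ)/def2-SVP and at ωB97M-V/def2-TZVP.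

How often such an estimate holds was counted on some computed cases of the class; for further cases it may hold less often.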